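`CO[C:2](=[O:7])[N-:8][N+:5]#[C:6]c1ccc(C(C)=O)cc1`

Question: what becomes of the bonds of the reactant when it closes to a five-membered ring, and what correction does the reaction energy of that step carry?

On the reactant side, N8 carries the methoxycarbonyl group, with C2 as its carbonyl carbon and O7 as its carbonyl oxygen, and C6 carries a phenyl ring with an acetyl group para to it: `CO[C:2](=[O:7])[N-:8][N+:5]#[C:6]c1ccc(C(C)=O)cc1>>CO[c:2]1[o:7][c:6](-c2ccc(C(C)=O)cc2)[n:5][n:8]1`. The step drawn here, read from left to right, is a ring closure of an N-acyl nitrile imine to a 1,3,4-oxadiazole. The ring closes through the carbonyl oxygen of the alkoxycarbonyl group on nitrogen, not through that group's alkoxy oxygen.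

The reactant holds an open chain of O7, C2, N8, N5 and C6, with a negative formal charge on N8 and a positive formal charge on N5. C2-O7 is drawn there as a double bond, N8-C2 as a single bond and C6-N5 as a triple bond. The product is a neutral five-membered ring of one oxygen, two nitrogens and two carbons, with the methoxy group on one ring carbon and the acetylphenyl group on the other. The new bond is C6-O7, and it closes the ring, so O7 ends up joined to both C2 and C6. No pair of atoms loses its bond in the drawing: the changes among the chain atoms are changes of bond order. C2-O7 drops to a single bond, N8-C2 rises to a double bond, and C6-N5 is drawn as a double bond on the product side. The two formal charges of the reactant are gone from the product.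

Geometries, harmonic frequencies and energies are all computed at B3LYP-D3(BJ)/def2-SVP in the gas phase; the class is one in which one molecule becomes another; each reaction energy is the difference between the reactant and the product, each at its lowest located minimum: what the product side has, less what the reactant side has; free energies are for ideal gases at 298.15 K, each species at 1 atm. The correction of this step is +3.5 kcal/mol: its reaction energy is -22.3 kcal/mol in electronic energy and -18.8 kcal/mol in free energy. Zero-point energy and thermal enthalpy give +0.7 kcal/mol of the correction, the entropy term +2.8 kcal/mol. Whatever the class, over 14,077 computed steps in which one molecule becomes another, the largest with 26 non-hydrogen atoms, the corrections have their median at 0.0 kcal/mol; -1.7 kcal/mol to +2.8 kcal/mol holds four in five; so a step of no known class is estimated by its electronic reaction energy unchanged, with 2.8 kcal/mol as the margin. In this one class 134 steps are counted: median correction +3.7 kcal/mol, four fifths of them between +3.3 kcal/mol and +4.4 kcal/mol; this step lies inside that range. For a further step of the class: add 3.7 kcal/mol to its electronic reaction energy to obtain the one in free energy; margin 0.7 kcal/mol, that range's farthest reach from its median; such a margin covers the correction alone and says nothing of how accurate either reaction energy is. Worked on this step, the rule by the count of molecules keeps -22.3 kcal/mol; computed: -18.8 kcal/mol; 3.5 kcal/mol apart, outside the count's margin of 2.8 kcal/mol. With the class known, -22.3 kcal/mol plus 3.7 kcal/mol comes to -18.6 kcal/mol, which leaves 0.2 kcal/mol to the computed -18.8 kcal/mol, inside the class's margin of 0.7 kcal/mol; here the class's rule comes nearer. On the same geometries the more reliable ωB97M-V/def2-TZVP gives this step an electronic reaction energy of -31.2 kcal/mol.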